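Bonds to make and break in `C[C:1]#[N+:6][N-:3][C:9](C1CCCC1)=[CH2:8]>>C[C:1]1=[N:6][N:3]=[C:9](C2CCCC2)[CH2:8]1`: C1-C8 forms, the one new bond, and no bond is drawn as breaking. The drawn orders shift elsewhere: C9-C8 drops to a single bond, N3-C9 rises to a double bond, and C1-N6 goes from triple to double. The reactant carries a formal plus on N6 and a formal minus on N3; the product carries neither charge. C1 holds the methyl group, and C9 holds the cyclopentyl ring. The product has a five-membered ring with two nitrogens in it.

The step drawn here, read from left to right, is a 1,5-electrocyclisation of an N-vinyl nitrile imine.

How high is the saddle point on the way to that ring? How far does that height move from one kind of energy to the next? From which minimum does the count start?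

Time for energies. What follows is electronic energy at ωB97M-V/def2-TZVP on geometries from B3LYP-D3(BJ)/def2-SVP in the gas phase wherever nothing else is named, with each barrier counted from the reactant at its lowest located minimum. The saddle point for closing C1-C8 carries a barrier in electronic energy above the reactant at its lowest located minimum at ωB97M-V/def2-TZVP//B3LYP-D3(BJ)/def2-SVP in the gas phase that comes to 14.7 kcal/mol. Zero-point energy comes next, and with it the saddle point stands at a barrier in electronic energy with zero-point energy above the reactant at its lowest located minimum at ωB97M-V/def2-TZVP//B3LYP-D3(BJ)/def2-SVP in the gas phase that comes to 13.9 kcal/mol. Enthalpy is the following kind, with a barrier in enthalpy above the reactant at its lowest located minimum at ωB97M-V/def2-TZVP//B3LYP-D3(BJ)/def2-SVP in the gas phase that comes to 13.3 kcal/mol. Going from electronic energy to enthalpy at B3LYP-D3(BJ)/def2-SVP in the gas phase lowers the barrier, counted from the reactant at its lowest located minimum, by 1.4 kcal/mol. Free energy then enters as a barrier in free energy (harmonic, 1 atm) above the reactant at its lowest located minimum at ωB97M-V/def2-TZVP//B3LYP-D3(BJ)/def2-SVP in the gas phase that comes to 14.5 kcal/mol. Treating the low modes after Grimme gives a barrier in free energy (low modes after Grimme, 1 atm) above the reactant at its lowest located minimum at ωB97M-V/def2-TZVP//B3LYP-D3(BJ)/def2-SVP in the gas phase that comes to 14.6 kcal/mol.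

The standard state of a free energy for dissolved species is the fixed concentration assigned to each species, against which its free energy is quoted. Moving to that standard state, the harmonic treatment shows a barrier in free energy (harmonic, 1 M) above the reactant at its lowest located minimum at ωB97M-V/def2-TZVP//B3LYP-D3(BJ)/def2-SVP in the gas phase that comes to 14.5 kcal/mol. The Grimme treatment shows a barrier in free energy (low modes after Grimme, 1 M) above the reactant at its lowest located minimum at ωB97M-V/def2-TZVP//B3LYP-D3(BJ)/def2-SVP in the gas phase that comes to 14.6 kcal/mol.

The reactant here is one molecule, so there are no separated partners to count from. Every barrier so far has started from the reactant at its lowest located minimum. The minimum at the reactant end of the path is a starting point of its own, and from it the calculation has a barrier in electronic energy above the minimum at the reactant end of the path at ωB97M-V/def2-TZVP//B3LYP-D3(BJ)/def2-SVP in the gas phase that comes to 14.7 kcal/mol.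

Where does the step lead? The ring closure has a reaction energy of -50.6 kcal/mol in electronic energy between the minima at the two ends of the path at ωB97M-V/def2-TZVP//B3LYP-D3(BJ)/def2-SVP in the gas phase. The same closure has a reaction energy of -39.6 kcal/mol in electronic energy between the minima at the two ends of the path at B3LYP-D3(BJ)/def2-SVP in the gas phase.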